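`N[C:6](=[O:3])[CH:8](N)[CH:7]=O`

Both reactants are built on the same chain of three carbons. C8 stands in the middle, bonded to the formyl carbon C7 on one side and to the amide carbon C6 on the other, and the amide oxygen O3 sits on C6. The two reactants differ in one further group on C8: an amino group in `NC(=O)C(N)C=O` and a methyl group in `CC(C=O)C(N)=O`. Drawn for the amino member, the step is `N[C:6](=[O:3])[CH:8](N)[CH:7]=O>>N/[C:6]([O:3][CH:7]=O)=[CH:8]\N`. C7-O3 forms and C8-C7 breaks, while C8-C6 rises to a double bond and C6-O3 drops to a single bond. The formyl group thus moves from carbon to oxygen, and the reacting atoms C6, O3, C7 and C8 form a ring of four atoms at the transition state. The varied group stands directly on a reacting atom, the carbon that gives up C7.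

The forecaster reasoned that the lone pair of the amino group would conjugate with the developing double bond at C8. It argued that this conjugation would stabilise the amino product relative to the methyl alkene and would pull the barrier down. The forecaster thought that the electronegative nitrogen would weaken C8-C7 by drawing electron density out of it. The forecaster assumed that a methyl group would give no such conjugation and would not loosen the breaking bond. The forecaster concluded that the amino member would have the lower barrier, and that the gap between the two would be clear.

The level is ωB97M-V/def2-TZVP//B3LYP-D3(BJ)/def2-SVP in the gas phase and the energies are given in electronic energy, unless something else is named; a barrier is counted from the minimum at the reactant end of the path. On the ordering of the two members, the blind forecast that the amino member would have the lower barrier does not hold: the barrier in electronic energy above the minimum at the reactant end of the path at ωB97M-V/def2-TZVP//B3LYP-D3(BJ)/def2-SVP in the gas phase for the amino member, 55.7 kcal/mol, is higher than that for the methyl member, 53.3 kcal/mol. The blind forecast of 3.0 kcal/mol for the gap by which the amino member would lie below the other, both barriers taken in electronic energy above the minimum at the reactant end of the path at ωB97M-V/def2-TZVP//B3LYP-D3(BJ)/def2-SVP in the gas phase, came out 5.4 kcal/mol too large. The barrier in electronic energy above the minimum at the reactant end of the path at ωB97M-V/def2-TZVP//B3LYP-D3(BJ)/def2-SVP in the gas phase of the amino member lies 2.4 kcal/mol above that of the methyl member.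

The group stands on C8. The bonds to ask about at the transition state are C8-C7 and then C7-O3. By bond order is meant the Wiberg bond order in the IAO basis, at B3LYP-D3(BJ)/def2-SVP. The two members are about the same in the mean share of their change in bond order that the two forming and breaking bonds have made, the share of its change in bond order that C7-O3 has made, the share of its change in bond order that C8-C7 has made and the synchronicity, all at the transition state. Along the path, the transition state is central in both members.

The step ends at `N/C=C(\N)OC=O` for the amino member and at `C/C=C(\N)OC=O` for the methyl member. For the energy of that end point, the reaction energy in electronic energy between the minima at the two ends of the path at ωB97M-V/def2-TZVP//B3LYP-D3(BJ)/def2-SVP in the gas phase for the amino member, 20.6 kcal/mol, is higher than that for the methyl member, 17.3 kcal/mol. At this level and between these minima, the forecast that the amino product would be stabilised relative to the methyl alkene does not hold. One last pair of barriers comes from the method that supplied the geometries. The amino member has a barrier of 54.1 kcal/mol in electronic energy above the minimum at the reactant end of the path at B3LYP-D3(BJ)/def2-SVP in the gas phase for the amino member. The methyl member has a barrier of 51.6 kcal/mol in electronic energy above the minimum at the reactant end of the path at B3LYP-D3(BJ)/def2-SVP in the gas phase for the methyl member.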